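Look, class, at which groups sit on the reacting atoms in `F/[CH:7]=[CH:2]/[CH:5]=[CH2:4].CC(C)C(=O)[CH:6]=[CH2:1]>>CC(C)C(=O)[C@@H:6]1[CH2:4][CH:5]=[CH:2][C@@H:7](F)[CH2:1]1`. Fluorine sits on C7, at one end of the four-carbon chain, and C4 at the other end is a bare methylene. The isopropyl ketone group sits on C6, and its neighbour C1 is a bare methylene too.

The step drawn here, read from left to right, is a Diels-Alder reaction.

What changes? C4-C6 and C7-C1 form, and a six-membered ring closes. C4-C5, C2-C7 and C6-C1 each drop to a single bond, and C5-C2 rises to a double bond. The transition state here is the exo one.

How high should the barrier be, and how much energy should come out? The forecaster reasoned that the ketone makes this alkene a good, polarised partner for the diene. It expected an activated, unhindered addition. The forecaster reasoned that two pi bonds become two sigma bonds and expected a strongly downhill step. The ketone should lose its conjugation with the alkene, and that loss should trim the energy released a little.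

So how high is the barrier? Here the level is ωB97M-V/def2-TZVP//B3LYP-D3(BJ)/def2-SVP in the gas phase, energies are told in electronic energy and a barrier is measured from the separated molecules, save where something else is named. The calculation arrives at a 15.8 kcal/mol barrier at ωB97M-V/def2-TZVP//B3LYP-D3(BJ)/def2-SVP in the gas phase, in electronic energy, above the separated molecules. The blind forecast of 18.5 kcal/mol for the barrier in electronic energy above the separated molecules at ωB97M-V/def2-TZVP//B3LYP-D3(BJ)/def2-SVP in the gas phase turned out 2.7 kcal/mol too high.

From where do you count? The step has two places to start: the separated molecules and the complex that the two partners form. Start from the complex and you meet an 18.5 kcal/mol barrier at ωB97M-V/def2-TZVP//B3LYP-D3(BJ)/def2-SVP in the gas phase, in electronic energy, above the complex of the two partners. How far apart do the two zeros lie? Counted from the complex of the two partners the barrier in electronic energy at B3LYP-D3(BJ)/def2-SVP in the gas phase is 4.3 kcal/mol higher than counted from the separated molecules. The depth of the complex is no sharp number here: in a double-zeta basis close partners borrow each other's basis functions, and that lowers both the complex and the transition state by a few kcal/mol against the separated molecules.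

Now keep the structures and change the level. What does that do? One set of structures, the saddle point and the minima on both sides as optimised at B3LYP-D3(BJ)/def2-SVP, gives a barrier in electronic energy above the separated molecules in the gas phase of 9.1 kcal/mol at B3LYP-D3(BJ)/def2-SVP, 17.8 kcal/mol at B3LYP/6-31G(d), 12.8 kcal/mol at B3LYP-D3(BJ)/def2-TZVP, 7.3 kcal/mol at PBE0-D3(BJ)/def2-SVP and 15.8 kcal/mol at ωB97M-V/def2-TZVP. Take the shifts in turn. Going through them, set against B3LYP-D3(BJ)/def2-SVP, B3LYP/6-31G(d)//B3LYP-D3(BJ)/def2-SVP raises the barrier, counted from the separated molecules, by 8.7 kcal/mol; both barriers are in electronic energy in the gas phase. Next, set against B3LYP-D3(BJ)/def2-SVP, B3LYP-D3(BJ)/def2-TZVP//B3LYP-D3(BJ)/def2-SVP raises the barrier, counted from the separated molecules, by 3.7 kcal/mol; both barriers are in electronic energy in the gas phase. Then set against B3LYP-D3(BJ)/def2-SVP, PBE0-D3(BJ)/def2-SVP//B3LYP-D3(BJ)/def2-SVP lowers the barrier, counted from the separated molecules, by 1.8 kcal/mol; both barriers are in electronic energy in the gas phase.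

What happens if you surround the molecules with a continuum? At B3LYP-D3(BJ)/def2-SVP, in electronic energy, a conductor-like polarizable continuum model of acetonitrile in place of the gas phase raises the barrier, counted from the separated molecules, by 1.3 kcal/mol. For the second model of that medium, at B3LYP-D3(BJ)/def2-SVP, in electronic energy, the SMD (solvation model based on density) continuum model of acetonitrile in place of the gas phase moves the barrier, counted from the separated molecules, by 0.7 kcal/mol: the two values count as about the same. Moving to another medium, at B3LYP-D3(BJ)/def2-SVP, in electronic energy, a conductor-like polarizable continuum model of toluene in place of the gas phase moves the barrier, counted from the separated molecules, by 0.7 kcal/mol: the two values count as about the same. And with its second model, at B3LYP-D3(BJ)/def2-SVP, in electronic energy, the SMD (solvation model based on density) continuum model of toluene in place of the gas phase moves the barrier, counted from the separated molecules, by 0.4 kcal/mol: the two values count as about the same.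

Where does the step lead? The calculation reports a -49.1 kcal/mol reaction energy at ωB97M-V/def2-TZVP//B3LYP-D3(BJ)/def2-SVP in the gas phase, in electronic energy, between the separate, relaxed molecules of the two sides. The path shows a -44.8 kcal/mol reaction energy at ωB97M-V/def2-TZVP//B3LYP-D3(BJ)/def2-SVP in the gas phase, in electronic energy, between the minima at the two ends of the path. The step also shows a -41.2 kcal/mol reaction energy at B3LYP-D3(BJ)/def2-SVP in the gas phase, in electronic energy, between the minima at the two ends of the path. For the energy of the whole step, the blind forecast of -33.0 kcal/mol for the reaction energy in electronic energy between the separate, relaxed molecules of the two sides at ωB97M-V/def2-TZVP//B3LYP-D3(BJ)/def2-SVP in the gas phase turned out 16.1 kcal/mol too high.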